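`C/[N:6]=[N+:8](\C)[N-:4]c1cccc(F)c1.C[C:9]#[CH:2]>>C[N:6]1[N:8](C)[N:4](c2cccc(F)c2)[CH:2]=[C:9]1C`

`C/[N:6]=[N+:8](\C)[N-:4]c1cccc(F)c1.FC(F)(F)[C:9]#[CH:2]>>C[N:6]1[N:8](C)[N:4](c2cccc(F)c2)[CH:2]=[C:9]1C(F)(F)F`

Each of the two reactions drawn here, read from left to right, is a 1,3-dipolar cycloaddition of an azimine to an alkyne.

One change separates the two drawings: the group on C9 is a methyl group in the methyl member and a trifluoromethyl group in the trifluoromethyl member. Everything else is identical. The azimine is a chain of three nitrogens. N6 at one end carries a methyl group and is drawn double-bonded to N8. N8, the central nitrogen, carries a second methyl group and the formal positive charge. N4 at the other end carries the formal negative charge and a phenyl ring with a fluorine meta to the nitrogen. The alkyne is terminal: C2 carries the hydrogen, C9 carries the varied group, and C9-C2 is the triple bond.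

Two new bonds appear: N6-C9 forms and N4-C2 forms, each joining an end of the nitrogen chain to an alkyne carbon. No bond breaks as drawn. N6-N8 drops to a single bond and C9-C2 drops to a double bond. The varied group sits directly on a reacting atom, C9, which takes on the new bond to N6. Each product is a five-membered ring of N6, N8, N4, C2 and C9 with no formal charges, and every substituent stays on the atom that held it in the starting molecules.

At 1.0 kcal/mol or less a gap counts as too close to call; the numbers compared are electronic energies at B3LYP-D3(BJ)/def2-SVP; both media use one set of geometries, optimised in the gas phase; for either member a barrier is the height above the separated molecules.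

In the gas phase, the methyl member has a barrier of 14.6 kcal/mol and the trifluoromethyl member one of 6.8 kcal/mol; the gap is 7.8 kcal/mol, and the lower barrier is the trifluoromethyl member's.

In a conductor-like polarizable continuum model of acetonitrile the calculation gives 17.3 kcal/mol for the methyl member and 9.2 kcal/mol for the trifluoromethyl member, a gap of 8.1 kcal/mol with the trifluoromethyl member as the lower.

The barriers move by +2.7 kcal/mol for the methyl member and by +2.4 kcal/mol for the trifluoromethyl member between the gas phase and the conductor-like model of acetonitrile: the gap (the trifluoromethyl member's barrier less the methyl member's) goes from -7.8 kcal/mol to -8.1 kcal/mol and so moves by 0.3 kcal/mol.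

Among 354 counted pairs that 297 reactions of the class form, the same change of medium moves a barrier by 3.7 kcal/mol in the median and a pair's gap by 1.1 kcal/mol, sizes without sign; eight of ten gaps move by 2.1 kcal/mol or less; the order that is called in the gas phase, in 213 pairs, stands in the conductor-like model of acetonitrile in 173, is turned round in 2 and is too close to call in 38; this pair is among those counted.

Where a further pair of the class comes in, the gap in the conductor-like model of acetonitrile is usually found within 2.1 kcal/mol of the gap in the gas phase; against a gap's 1.1 kcal/mol, a barrier's own median move is 3.7 kcal/mol: twice as much or more; how true the continuum model is lies outside these numbers.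

For this pair the gap's move is 0.3 kcal/mol: within the 2.1 kcal/mol that covers eight cases of ten; the order of the two holds, with the trifluoromethyl member the lower in the gas phase as in the conductor-like model of acetonitrile.

How often such an estimate holds was counted on some computed cases of the class; for further cases it may hold less often.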